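`C[CH:1]=[N+:5]=[N-:9].CS(=O)(=O)[C:2](C)=[CH2:6]`

Five atoms make up the ring in which the bonds change: C1, N5 and N9 from one molecule, C2 and C6 from the other. The reaction as drawn is `C[CH:1]=[N+:5]=[N-:9].CS(=O)(=O)[C:2](C)=[CH2:6]>>CS(=O)(=O)[C@:2]1(C)[C@H:1](C)[N:5]=[N:9][CH2:6]1`. As drawn, from left to right, this step is a 1,3-dipolar cycloaddition of a diazo compound to an alkene.

In the left-hand molecule, C1 carries a methyl group and a hydrogen and is drawn double-bonded to N5. N5 bears the formal positive charge, and the formal negative charge stands on the terminal atom N9, which has no substituent. In the second molecule, C2 carries a methyl group and a methylsulfonyl group and is double-bonded to C6, a methylene end. The sulfur of the methylsulfonyl group is bonded to C2, to two oxygens and to a further methyl group, and none of these oxygens belongs to the ring.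

Two bonds form, C1-C2 and N9-C6. C2-C6 drops to a single bond, and so does C1-N5. In the drawn product, the ring runs from C1 through N5, N9, C6 and C2 back to C1. C1 keeps its methyl group and its hydrogen, C2 keeps its methyl group and its methylsulfonyl group, and C6 is now bonded to N9. C1 and C2 are both drawn as stereocentres in the product.

The path is told from the reactant end. What follows is electronic energy at B3LYP-D3(BJ)/def2-SVP in the gas phase, with each barrier counted from the complex of the two partners, wherever nothing else is named. By bond order is meant the Wiberg bond order in the IAO basis.

How far apart do C1 and C2 stand, and N9 and C6, on the reactant side of the transition state? The point at 4% of the stretch of the path in which the bonds change has an electronic energy at B3LYP-D3(BJ)/def2-SVP in the gas phase of 5.0 kcal/mol above the complex of the two partners, with 2.75 Å for C1-C2 (bond order 0.07), 2.55 Å for N9-C6 (0.09).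

Where on the path does the transition state lie? 45% of the stretch of the path in which the bonds change lies before the transition state.

How high does it stand? The climb comes out as a 12.8 kcal/mol barrier at B3LYP-D3(BJ)/def2-SVP in the gas phase, in electronic energy, above the complex of the two partners. Beside it stands a 14.7 kcal/mol barrier at ωB97M-V/def2-TZVP//B3LYP-D3(BJ)/def2-SVP in the gas phase, in electronic energy, above the complex of the two partners.

How far have the bond changes come at that transition state? Judged by how far the bond changes have come at the transition state, 35% on average (under 40% early, over 60% late), the transition state is early; the per cent of the stretch says where it lies on the way, which is another measure. The path has a single stage.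

What do C1-C2 and N9-C6 look like on the product side of the transition state? The point at 51% of the stretch of the path in which the bonds change has an electronic energy at B3LYP-D3(BJ)/def2-SVP in the gas phase of 12.3 kcal/mol above the complex of the two partners, with 2.23 Å for C1-C2 (bond order 0.42), 2.07 Å for N9-C6 (0.46).

From the point at 51% of that stretch the energy has 38.2 kcal/mol yet to fall to the minimum at the product end of the path. The whole step comes out with a reaction energy of -25.9 kcal/mol at B3LYP-D3(BJ)/def2-SVP in the gas phase, in electronic energy, between the minima at the two ends of the path. On the same geometries the more reliable ωB97M-V/def2-TZVP gives this step a reaction energy of -33.8 kcal/mol.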